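Notes to self, starting from the groups at the reacting atoms as drawn: `COC(=O)C[N+:1](=[CH2:6])[O-:4].O=C1OC[CH:9]=[CH:5]1>>COC(=O)C[N:1]1[CH2:6][C@@H:9]2COC(=O)[C@@H:5]2[O:4]1`.

As drawn, from left to right, this step is a 1,3-dipolar cycloaddition of a nitrone to an alkene.

On the nitrone, the methylene end C6 is double-bonded to N1. N1 also carries O4 and a side chain, one methylene carbon leading to a methyl ester. Formal plus charge on N1, formal minus on O4. The alkene partner is a five-membered unsaturated lactone, with C9 and C5 as its two alkene carbons, each bearing one hydrogen. C5 is bonded directly to the lactone carbonyl carbon. C9 is bonded to the ring methylene, whose other neighbour is the ring oxygen.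

Two bonds form: C6-C9, and O4-C5, which puts the nitrone oxygen on the alkene carbon next to the carbonyl. C6-N1 drops to a single bond, and so does C9-C5. The product carries no formal charges. A new five-membered ring closes through N1, C6, C9, C5 and O4, and it shares C9-C5 with the lactone, giving a fused bicycle. C9 and C5 are stereocentres in the product as drawn.

The zero of every barrier is the separated molecules; the geometries are those optimised in the gas phase, and a solvent model enters by single-point energies on them; barriers are told in electronic energy, at B3LYP-D3(BJ)/def2-SVP.

This step's barrier is 3.4 kcal/mol in the gas phase and 5.9 kcal/mol in a conductor-like polarizable continuum model of toluene; that makes a shift of +2.5 kcal/mol.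

With 489 steps of this class counted, this change of medium moves the barrier by +1.6 kcal/mol in the median; +0.9 kcal/mol to +2.4 kcal/mol covers eight of ten steps; this step, itself counted, lies above that span.

For a further step that belongs to this class, the estimate of the barrier in the conductor-like model of toluene is the value in the gas phase plus 1.6 kcal/mol; the margin on that is 0.8 kcal/mol, the span's greatest distance from the median; the margin tells how well the one medium's barrier can stand in for the other's, nothing on the continuum model's accuracy.

For the step at hand, 3.4 kcal/mol plus 1.6 kcal/mol gives 5.0 kcal/mol; in the conductor-like model of toluene the calculation finds 5.9 kcal/mol; the gap, 0.9 kcal/mol, lies outside the margin; had nothing been added, 2.5 kcal/mol would lie between the two. B3LYP-D3(BJ)/def2-SVP puts this step's gas-phase barrier too low: on the same geometries ωB97M-V/def2-TZVP gives 11.5 kcal/mol.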